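The forecaster saw two drawn structures, the bonds that change between them, and the method to be applied; it saw no energy, no optimised geometry and no bond order. The reactant `C=[C:6](/[N:4]=[CH:8]\[CH:7]=[CH2:5])[OH:2]` carries a hydroxyl group on C6. That carbon also bears a terminal methylene group through a double bond, and it is joined by a single bond to N4. From N4 the chain continues to C8, then C7, and stops at the methylene end C5. In the product `C=[C:6]=[N:4]/[CH:8]=[CH:7]\[CH2:5][OH:2]` the hydroxyl oxygen O2 is attached to C5. C5-O2 forms and C6-O2 breaks. Along the chain, C7-C5 drops to a single bond, C8-C7 rises to a double bond, C8-N4 drops to a single bond and C6-N4 rises to a double bond, which leaves C6 as the middle carbon of two cumulated double bonds. The atoms O2, C6, N4, C8, C7 and C5 make up the ring of six reacting atoms at the transition state.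

The forecaster reasoned that the hydroxyl group migrates across the chain with the oxygen bridging both ends at once. It reasoned that oxygen should be a poor migrating group, because a strong bond from carbon to oxygen has to be given up. The forecaster argued, probably mistakenly, that the lone pairs of the oxygen would not help it to bridge two carbons evenly; in fact a lone pair can begin the new bond while the old one is still partly in place. The chain was also expected to have to curl up toward a ring for the oxygen to reach across. On this reasoning the barrier should be that of a difficult hydroxyl migration. The forecaster judged the product to be the poorer side in energy, and it thought that this would push the saddle point toward the product. The forecaster assumed the two partial bonds to oxygen to be alike in nature, so the oxygen should stand about equally distant from both carbons. Both partial bonds were expected to be stretched well beyond ordinary single bonds, with the forming one guessed as the longer of the pair. The transition state was expected to be central.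

The geometry comes before the energy. In the optimised structures the breaking bond starts with C6-O2 at 1.36 Å at the reactant end of the path, and the new bond ends with C5-O2 at 1.42 Å at the product end of the path. The saddle point has C5-O2 at 1.69 Å at the transition state. For this new bond, the forecast of 2.05 Å for C5-O2 is 0.36 Å longer than the calculated value. The other contact of the oxygen appears as C6-O2 at 1.57 Å. The forecast of 1.95 Å for C6-O2 is 0.38 Å longer than the calculated value.

How far each bond has come is counted in bond orders; the charges are IAO charges and the bond orders are of Wiberg's kind, in the IAO basis. By this count C5-O2 stands at 61% of its change in bond order at the transition state, and C6-O2 stands at 34% of its change in bond order. Over the pair, on average the two forming and breaking bonds stand at 47% of their change in bond order. On the place of the saddle point along the path, the blind forecast that the transition state would be central holds: the saddle point is central.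

The height remains. For the energies, what follows is electronic energy at B3LYP-D3(BJ)/def2-SVP in the gas phase wherever nothing else is named, with each barrier counted from the minimum at the reactant end of the path. The migration of the hydroxyl group has a barrier in electronic energy above the minimum at the reactant end of the path at B3LYP-D3(BJ)/def2-SVP in the gas phase that comes to 36.9 kcal/mol. Against this number, the blind forecast of 45.0 kcal/mol for the barrier in electronic energy above the minimum at the reactant end of the path at B3LYP-D3(BJ)/def2-SVP in the gas phase lies 8.1 kcal/mol over the calculated value.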